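The reaction as drawn is `[O:11]=[CH:7]c1cc(-c2ccccc2)c2ccc(ccc1-2)C(N)=O.C1COC[CH:10]=[C:8]1[N:1]1CCC[C@H]1[C:3](=O)[OH:6]>>[C@H]1([C:3](=O)[O-:6])/[N+:1](CCC1)=[C:8]1\CCOC[C@H:10]1[C@H:7](c1cc(-c2ccccc2)c2-c1ccc(cc2)C(=O)N)[OH:11]`. The substrate is a five-membered ring fused to a seven-membered ring; the five-membered ring carries a phenyl group and an aldehyde, and the seven-membered ring carries a primary amide. The aldehyde carbon C7 bears O11 and one hydrogen. In the pyranone proline enamine, N1 belongs to the proline ring and sits on C8. C8 is double-bonded to C10, and both lie in the ring that holds the ether oxygen. The carboxylic acid, C3 with O6 and H6, stands on the ring carbon next to N1.

Comparing the two sides, C7-C10 forms, O11-H6 forms and H6-O6 breaks. C8-C10 falls to a single bond, N1-C8 rises to a double bond and C7-O11 falls to a single bond. The product has an alcohol at C7, a positive charge on N1 and a carboxylate with its negative charge on O6. The change drawn is an addition of a proline enamine to an aldehyde.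

How high is the barrier of this step? Which kind of energy stands behind a quoted figure, and from where is it counted? Where does the product lie?

Numbers mean gas-phase electronic energy, counted from the separate molecules, save where noted. Structures and energies are those of the neural network potential OrbMol v2. The calculation gives the step a barrier of 8.6 kcal/mol in electronic energy above the separated molecules. A single initial conformer stands behind the barrier.

Now the kind of energy. The barrier counted from the isolated molecules climbs by 14.8 kcal/mol once free energy (Grimme's treatment of low modes, at 298 K and 1 atm) is used instead of electronic energy. The treatment of low modes after Grimme gives each vibration an entropy between that of a harmonic oscillator and that of a free rotor, closer to the rotor the softer the vibration, and it leaves zero-point energy and enthalpy harmonic. With that treatment the step carries a barrier of 23.4 kcal/mol in free energy above the separated molecules.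

The two molecules can also be taken as a bound pair, and that gives a second zero. Counting from the complex of both partners instead of the separated molecules adds 14.7 kcal/mol to the electronic barrier. On this count the step carries a barrier of 23.3 kcal/mol in electronic energy above the two partners' complex. The free-energy figure beside it is a barrier of 22.7 kcal/mol in free energy above the two partners' complex.

What remains is the product side. The step has a reaction energy of 9.5 kcal/mol in electronic energy between the two end minima (counted from the reactants' complex, not from the isolated molecules). The potential was trained to match ωB97M-V/def2-TZVPD. A fit to DFT on related steps lowered the energy of the saddle point by three tenths of a kcal/mol. Electronic energies contain no zero-point energy, and a hydrogen moves in this step.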